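The forecaster had the two drawn molecules, the product, and the list of bonds that change. It had no geometry of the saddle point, no energy, and no charge. Everything it said had to come from the structures alone.

What the structures show is simple enough. To fix the names, partner A is `C[C:5](=[O:4])O`, which bears O4 and C5, and partner B is `[NH:8]=[C:7](N)N`, which bears C7 and N8. The whole step reads `C[C:5](O)=[O:4].N[C:7](N)=[NH:8]>>C[C@:5]1(O)[O:4][C:7](N)(N)[NH:8]1`. The acid has a carbonyl group, C5 doubly bound to O4, with a methyl group and a hydroxyl group on C5. The guanidine has an imine group, C7 doubly bound to N8, with two amino groups on C7. In the product `C[C@@:5]1(O)[NH:8][C:7](N)(N)[O:4]1` these four atoms make up a ring of four. C5-N8 forms and O4-C7 forms. C5-O4 drops to a single bond, and C7-N8 drops to a single bond as well. No proton moves and nothing leaves.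

From this the forecaster reasoned that the two double bonds are polarised in opposite senses and that the closure would be uneven. It thought that the lone pair on N8 would attack C5 as an amine adds to a carbonyl group, and that the amino groups on C7 would make N8 a stronger nucleophile. The new carbon-nitrogen bond was therefore expected to be close to its final length at the saddle point. The forecaster argued that O4 would pick up negative charge and then swing onto C7. It held that the amino groups would make C7 a weaker electrophile, so that the carbon-oxygen contact should still be long there, though clearly forming. On the energy, the forecaster judged that trading two double bonds for two single bonds in a small ring should cost energy overall. It inferred that the transition state should therefore look like the product. With no proton shuttle to help, the forecaster expected a high climb for the gas-phase closure.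

Now to the calculation, geometry to begin with. The located saddle point has a single imaginary frequency of 305i cm-1, and it shows lengths of 1.51 Å for C5-N8 and 2.18 Å for O4-C7 at the transition state. For reference, the finished ring has C5-N8 at 1.45 Å at the product end of the path and O4-C7 at 1.49 Å. How is the motion over the top shared between the two new bonds? In the calculation, of the stretching of the two forming bonds in the imaginary mode, O4-C7 makes up 91%.

A word on definitions is needed here: bond orders are Wiberg bond orders in the IAO basis and charges are IAO charges, at B3LYP-D3(BJ)/def2-SVP. By that count, C5-N8 has made 87% of its change in bond order at the transition state, while O4-C7 has made 21% of its change in bond order. The calculation also finds that on average the two forming bonds stand at 54% of their change in bond order. Charge has moved between the two molecules, since partner B has given up 0.53 e of charge at the transition state. On the carbonyl oxygen the calculation puts -0.49 e on O4 at the reactant end of the path and -0.72 e on O4 at the transition state.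

Next comes the cost, and the convention for it: what follows is electronic energy at M06-2X/def2-TZVP on geometries from B3LYP-D3(BJ)/def2-SVP in the gas phase wherever nothing else is named, with each barrier counted from the complex of the two partners. The calculation gives a 43.8 kcal/mol barrier in electronic energy above the complex of the two partners at M06-2X/def2-TZVP//B3LYP-D3(BJ)/def2-SVP in the gas phase. For the step as a whole it gives a reaction energy of 27.6 kcal/mol in electronic energy between the minima at the two ends of the path at M06-2X/def2-TZVP//B3LYP-D3(BJ)/def2-SVP in the gas phase. Where does the cost of reaching the saddle point sit? Bending the two molecules into shape is part of it, and the electronic distortion energy of partner B at B3LYP-D3(BJ)/def2-SVP in the gas phase, 24.3 kcal/mol, is smaller than that of partner A, 51.7 kcal/mol. Set against that, the calculation finds an electronic interaction energy of -48.1 kcal/mol between the two distorted partners at the transition state at B3LYP-D3(BJ)/def2-SVP in the gas phase.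

That leaves the four guesses, taken one by one. On the carbon-nitrogen distance, the blind forecast of 1.65 Å for C5-N8 at the transition state came out 0.14 Å too long, which counts as a hit. On the carbon-oxygen distance, the forecast of 2.05 Å for O4-C7 came out 0.13 Å too short, which counts as a hit. On where the saddle point lies along the path, the blind forecast that the transition state would be late does not hold: the saddle point is central. On the height of the climb, the blind forecast of 36.0 kcal/mol for the barrier in electronic energy above the complex of the two partners at M06-2X/def2-TZVP//B3LYP-D3(BJ)/def2-SVP in the gas phase came out 7.8 kcal/mol too low.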